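`N#C[C:2]#[N+:7][O-:8].O=C1C=CC(=O)[CH:1]=[C:6]1Cl`

Reading the drawing for what sits on the reacting atoms: C2 carries a cyano group, C1 carries a hydrogen, and C6 carries a chlorine. C1 and C6 are also both ring carbons, and each has a ring carbonyl group right next to it.

The open-chain partner is `N#C[C:2]#[N+:7][O-:8]`: the cyano group, then C2, triply bonded to N7, which has a formal plus charge, then O8, which has a formal minus charge. The ring partner is the chloroquinone `O=C1C=CC(=O)[C:6](Cl)=[CH:1]1`, a six-membered ring with two carbonyl groups opposite each other and two carbon-carbon double bonds between them. One of those double bonds has only hydrogens on it. The other is C1-C6, the one with the chlorine, and that is where the reaction happens.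

The whole change, with labels: `N#C[C:2]#[N+:7][O-:8].O=C1C=CC(=O)[CH:1]=[C:6]1Cl>>N#C[C:2]1=[N:7][O:8][C@@:6]2(Cl)C(=O)C=CC(=O)[C@@H:1]12`. In one step, C2-C1 forms and O8-C6 forms. C2-N7 drops from a triple to a double bond, and C1-C6 drops to a single bond. At the transition state the reacting atoms form a ring of five atoms: C2, N7, O8, C6 and C1.

The product is `N#C[C:2]1=[N:7][O:8][C@@:6]2(Cl)C(=O)C=CC(=O)[C@@H:1]12`. That five-membered ring is now closed, with N7 and O8 as neighbours in it, and it shares C1 and C6 with the old six-membered ring. The cyano group stays on C2, now a ring carbon double-bonded to N7. The chlorine stays on C6, which is now bonded to O8, C1 and a carbonyl carbon. The hydrogen stays on C1, which is now bonded to C2, C6 and the other carbonyl carbon. Both carbonyl groups and the hydrogen-bearing double bond of the old ring come through as drawn.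

54 reactions that we have computed ourselves make up a card of this reaction's class: each, as drawn, a 1,3-dipolar cycloaddition of a nitrile oxide to an alkene, each with a path that joins its two ends; all of them pair a nitrile oxide with a doubly activated cyclic alkene; of this reaction the same holds, and the card was counted without it. The level is ωB97M-V/def2-TZVP//B3LYP-D3(BJ)/def2-SVP in the gas phase, the energies are electronic, and a barrier counts from the separated molecules. Eight of ten barriers of the card lie between 5.1 kcal/mol and 12.6 kcal/mol; the median, 7.4 kcal/mol, is the estimate for this reaction. How far such an estimate carries, the members show: left out in turn and given the median of the others, they are missed by 2.3 kcal/mol on the mean; for 56% of them the estimate lies within two kcal/mol. This reaction's barrier from the calculation itself is 13.5 kcal/mol. This barrier lies over the upper end of the span in which eight of ten of the card's barriers lie. The estimate missed by 6.1 kcal/mol, too low; that is larger than the card's mean error of 2.3 kcal/mol. At the saddle point, C2-C1 measures 2.11 Å to 2.24 Å in eight of ten of the card's reactions; the estimate, their median, is 2.16 Å, the calculated length 2.12 Å, 0.04 Å apart; O8-C6 measures 2.20 Å to 2.38 Å in eight of ten of the card's reactions; the estimate, their median, is 2.29 Å, the calculated length 2.40 Å, 0.11 Å apart. Of the two forming bonds, estimate and calculation have the same one as the longer: O8-C6. As judged by how far its bonds have changed, the saddle point is early.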